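The forecaster could see the two drawn structures, the list of bonds that change and the boat shape asked for. It saw no energy, no length and no bond order from the calculation. The reaction is `CO[B:5](OC)[CH2:1][CH:4]=[CH2:3].C[CH:7]=[O:8]>>CO[B:5](OC)[O:8][C@H:7](C)[CH2:3][CH:4]=[CH2:1]`, and partner A is `[CH2:3]=[CH:4][CH2:1][B:5](OC)OC`, which bears C1, C3, C4 and B5, and partner B is `C[CH:7]=[O:8]`, which bears C7 and O8.

Reading the drawing is simple enough. C3-C7 forms between the end of the allyl group and the carbonyl carbon. B5-O8 forms between boron and the carbonyl oxygen. C1-B5 breaks. C3-C4 drops to a single bond, C4-C1 rises to a double bond, and O8-C7 drops to a single bond. The reacting atoms close a ring of six atoms.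

The forecaster reasoned that the two methoxy groups on boron feed lone-pair density into the empty boron orbital and so soften its pull on the aldehyde oxygen. It still expected the oxygen to be bound closely to boron at the transition state, with that distance only slightly stretched against a normal bond. The carbon-carbon contact was expected to remain long at the same point. The forecaster argued that the boat arrangement would bring eclipsing contacts between the allyl part and the aldehyde, and that overlap at the new carbon-carbon bond would be poorer. On the barrier, it therefore expected a value above what such allyl transfers usually show, held in check by the attraction between boron and oxygen. The forecaster judged that the transition state as a whole would be central.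

Now to the calculation, geometry first. The saddle point shows lengths of 2.24 Å for C3-C7 and 1.54 Å for B5-O8 and 1.78 Å for C1-B5 at the transition state. For scale, the path has C1-B5 measuring 1.60 Å at the reactant end of the path, and it ends with C3-C7 measuring 1.54 Å at the product end of the path and B5-O8 measuring 1.36 Å. How far has each bond come? A word on terms: by bond order is meant the Wiberg bond order in the IAO basis, by charge the IAO charge, at B3LYP-D3(BJ)/def2-SVP. By that count B5-O8 stands at 63% of its change in bond order at the transition state, while C3-C7 stands at 33% of its change in bond order and C1-B5 stands at 32% of its change in bond order. Over all of them, the three forming and breaking bonds have made 43% of their change in bond order on average. The calculation also finds that the path has a single stage.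

The energies need a convention: unless something else is named, an energy here is an electronic energy at ωB97X-D/def2-SVP on geometries from B3LYP-D3(BJ)/def2-SVP in the gas phase, and a barrier is counted from the complex of the two partners. This step's numbers are for its boat transition state. For the climb the calculation gives a barrier of 16.1 kcal/mol in electronic energy above the complex of the two partners at ωB97X-D/def2-SVP//B3LYP-D3(BJ)/def2-SVP in the gas phase. How much does the choice of method matter? The calculation finds that the same saddle point gives a barrier in electronic energy above the complex of the two partners in the gas phase of 13.4 kcal/mol at B3LYP-D3(BJ)/def2-SVP, 12.1 kcal/mol at PBE0-D3(BJ)/def2-TZVP, 14.0 kcal/mol at ωB97M-V/def2-SVP, 16.9 kcal/mol at ωB97M-V/def2-TZVP and 16.1 kcal/mol at ωB97X-D/def2-SVP. For the whole step it gives a reaction energy of -38.9 kcal/mol in electronic energy between the minima at the two ends of the path at ωB97X-D/def2-SVP//B3LYP-D3(BJ)/def2-SVP in the gas phase.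

What remains is to set each guess against its number. On the carbon-carbon distance, the blind forecast of 2.24 Å for C3-C7 at the transition state came out exactly right, which counts as a hit. On the boron-oxygen distance, the forecast of 1.63 Å for B5-O8 came out 0.09 Å too long, which counts as a hit. On the look of the saddle point, the blind forecast that the transition state would be central holds: the saddle point is central. On the height of the climb, the blind forecast of 20.5 kcal/mol for the barrier in electronic energy above the complex of the two partners at ωB97X-D/def2-SVP//B3LYP-D3(BJ)/def2-SVP in the gas phase came out 4.4 kcal/mol too high.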